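`C[C:1](C)=[C:3]=O.C1[CH:9]=[CH:7]1`

How high is the barrier when dimethylketene adds to cyclopropene, and is it one figure or several?

Two methyl groups sit on C1 of the ketene, `C[C:1](C)=[C:3]=O`, and C1 is joined by a double bond to C3. C3 carries the oxygen through a second double bond and is bonded to nothing else. The two ends of the carbon-carbon double bond are therefore quite different: C1 bears the two methyl groups, and C3 bears the oxygen. The partner, `C1[CH:9]=[CH:7]1`, is a three-membered ring. C9 and C7 share a double bond, each bears one hydrogen, and both are bonded to a methylene carbon, the third ring atom. Nothing else sits on C9 or C7, so the two ends of this double bond are alike as drawn.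

Now write the reaction out: `C[C:1](C)=[C:3]=O.C1[CH:9]=[CH:7]1>>C[C:1]1(C)[C:3](=O)[C@@H:9]2C[C@H:7]12`. In the product, C1 is bonded to C7 and C3 is bonded to C9, so a four-membered ring of C1, C3, C9 and C7 closes. That ring shares the C9-C7 bond with the three-membered ring, whose methylene carbon is still bonded to both C9 and C7. Two bonds form, C1-C7 and C3-C9. C1-C3 drops to a single bond, and so does C9-C7. Each of the four carbons has given up a double bond to a carbon neighbour and taken a single bond to a carbon of the other molecule. C1 now has four carbon neighbours: the two methyl carbons, C3 and C7. C3 is bonded to C1, C9 and the oxygen, and the carbon-oxygen double bond is still there, now as a ketone. C9 and C7 each keep their hydrogen. Your question concerns the height of the saddle point between these two ends.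

Energies are electronic, at B3LYP-D3(BJ)/def2-SVP; the barrier is counted from the complex of the two partners; each number in a solvent rests on single points at the gas-phase geometries and is set against the gas phase; 0.5 kcal/mol or less counts as about the same. The calculation finds a barrier of 17.4 kcal/mol in the gas phase. With the conductor-like model, acetonitrile lowers the barrier by 2.8 kcal/mol; toluene lowers it by 1.4 kcal/mol. With SMD, acetonitrile lowers the barrier by 2.7 kcal/mol; toluene lowers it by 1.3 kcal/mol. The conductor-like model and SMD lie within 0.5 kcal/mol of each other in the barrier, for each solvent. Charges are IAO charges. The labelled atoms are C1 and C3 of the ketene and C9 and C7 of the three-carbon ring, where the C1-C7 and C3-C9 bonds form and C1-C3 and C9-C7 each drop to a single bond. The labelled atoms bear 0.29 e less charge, whatever its sign, at the transition state than at the reactant end of the path. Of every 100 steps computed alike whose labelled atoms bear over 0.10 e less charge, signs aside, at the transition state, acetonitrile in the conductor-like model lowers the barrier in 31, leaves it about the same in 36 and raises it in 33: this step is one of the 31 with the lower barrier; in SMD acetonitrile lowers this step's barrier.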